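The bonds to be made and broken are read from the labels of the reaction as drawn, `COc1ccc([C:6]2=[CH:3][C:1](=[O:5])[C:9](=[O:4])[O:8]2)cc1>>COc1ccc([C:6]([CH:3]=[C:1]=[O:5])=[O:8])cc1.[C-:9]#[O+:4]`. As drawn, from left to right, this step is a loss of carbon monoxide from a furan-2,3-dione to an alpha-oxoketene. The reactant `COc1ccc([C:6]2=[CH:3][C:1](=[O:5])[C:9](=[O:4])[O:8]2)cc1` holds a five-membered ring of C6, C3, C1, C9 and O8. O8 is the ring oxygen, bonded to C6 and to C9. C9 carries the exocyclic carbonyl oxygen O4, C1 carries the exocyclic carbonyl oxygen O5, and the two carbonyl carbons stand side by side in the ring, joined by C9-C1. C3 bears one hydrogen and is joined to C6 by the ring's one carbon-carbon double bond. C6 bears the para-methoxyphenyl group; none of the atoms of that group carries a label. Two bonds break, O8-C9 and C9-C1, and both belong to C9. No bond forms between atoms that are apart in the reactant. C9 departs with O4 as `[C-:9]#[O+:4]`: the carbonyl double bond of the ring is replaced by the triple bond of carbon monoxide, drawn with a formal negative charge on C9 and a formal positive charge on O4. What is new in `COc1ccc([C:6](=[O:8])[CH:3]=[C:1]=[O:5])cc1` is an open chain in place of the ring. O8-C6 rises to a double bond, which makes C6 a ketone carbon that still bears the aryl group. C3-C6 drops to a single bond. C1-C3 rises to a double bond, and C1 is now the ketene carbon, bonded to C3 and O5 alone. C1-O5 is drawn as a double bond on both sides. On geometries from B3LYP-D3(BJ)/def2-SVP throughout: electronic energies in the gas phase, with barriers from the reactant at its lowest located minimum. 29.5 kcal/mol at B3LYP/def2-SVP, 29.2 kcal/mol at B3LYP-D3(BJ)/def2-SVP: this step's barrier moves by -0.3 kcal/mol between the two. For that change the class's median is -0.5 kcal/mol over 219 steps computed alike; eight of ten lie between -1.0 kcal/mol and -0.2 kcal/mol; this step lies inside that span. Between B3LYP/def2-SVP and B3LYP-D3(BJ)/def2-SVP the class's median move is small, -0.5 kcal/mol: on a next step of this class computed alike it is the allowance that counts: 0.5 kcal/mol around the barrier at B3LYP/def2-SVP with the median added, as in eight of ten or more of these steps. For this step too the sum came within the allowance: 29.0 kcal/mol, 0.2 kcal/mol from its barrier at B3LYP-D3(BJ)/def2-SVP.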